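`Br[C:2]([CH:1]=[CH2:4])=[CH2:9].Clc1ccccc1[CH:8]=[O:7]`

Let us start with what the drawing gives us. One partner is a four-carbon diene with a bromine on the inner carbon C2. The methylene end C9 sits right next to that bromine, and the other methylene end, C4, hangs on C1. The second partner is an aldehyde, and its carbonyl carbon C8 carries a phenyl ring with a chlorine on the ring carbon next to the point of attachment. On the board we write `Br[C:2]([CH:1]=[CH2:4])=[CH2:9].Clc1ccccc1[CH:8]=[O:7]>>Clc1ccccc1[C@@H:8]1[CH2:4][CH:1]=[C:2](Br)[CH2:9][O:7]1`.

As drawn, from left to right, this step is a hetero-Diels-Alder reaction of a diene with a heterodienophile.

Reading the drawing, C4-C8 forms and C9-O7 forms. C1-C2 rises to a double bond, while C4-C1, C2-C9 and C8-O7 each drop to a single bond. The product ring has six members, one of them oxygen, and the bromine stays on C2.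

How high should this climb be? The forecaster reasoned that a carbonyl would be a poor partner without an acid to activate it. It argued that the carbonyl double bond would be strong and the frontier orbital match mediocre. The forecaster judged the bromine on C2 a weak perturbation. The climb should then stand above that of a carbon-only cycloaddition. For the balance of the step, the forecaster reasoned that one carbonyl pi bond and one carbon-carbon pi bond would be traded for a new carbon-carbon and a new carbon-oxygen single bond. It expected the lost conjugation of the carbonyl with the ring to trim the gain. The forecaster concluded that the step would run downhill, but that it would give less than a carbocyclic case.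

Now we need a common reference. Unless something else is named, barriers are counted from the separated molecules and given in electronic energy, in the gas phase, at ωB97M-V/def2-TZVP//B3LYP-D3(BJ)/def2-SVP. The path computed for this step runs through the exo saddle point, though the endo one is lower in energy. The calculation gives this step a barrier of 26.2 kcal/mol at ωB97M-V/def2-TZVP//B3LYP-D3(BJ)/def2-SVP in the gas phase, in electronic energy, above the separated molecules. The blind forecast of 29.0 kcal/mol for the barrier in electronic energy above the separated molecules at ωB97M-V/def2-TZVP//B3LYP-D3(BJ)/def2-SVP in the gas phase lies 2.8 kcal/mol over the calculated value.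

Let us walk along the kinds of energy for the same saddle point. Next on the board comes a barrier of 28.0 kcal/mol at ωB97M-V/def2-TZVP//B3LYP-D3(BJ)/def2-SVP in the gas phase, in electronic energy with zero-point energy, above the separated molecules. Beside it we write a barrier of 27.2 kcal/mol at ωB97M-V/def2-TZVP//B3LYP-D3(BJ)/def2-SVP in the gas phase, in enthalpy, above the separated molecules. The activation quantity that enters the rate constant is the climb to the saddle point with thermal motion and entropy counted in. With that we reach a barrier of 41.3 kcal/mol at ωB97M-V/def2-TZVP//B3LYP-D3(BJ)/def2-SVP in the gas phase, in free energy (harmonic, 1 atm), above the separated molecules. A different handling of the low modes leads to a barrier of 42.4 kcal/mol at ωB97M-V/def2-TZVP//B3LYP-D3(BJ)/def2-SVP in the gas phase, in free energy (low modes after Grimme, 1 atm), above the separated molecules. The standard state is our remaining switch, which leaves a barrier of 39.4 kcal/mol at ωB97M-V/def2-TZVP//B3LYP-D3(BJ)/def2-SVP in the gas phase, in free energy (harmonic, 1 M), above the separated molecules. Its companion on the board is a barrier of 40.5 kcal/mol at ωB97M-V/def2-TZVP//B3LYP-D3(BJ)/def2-SVP in the gas phase, in free energy (low modes after Grimme, 1 M), above the separated molecules.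

So far our zero has been the separated molecules. The two partners also form a complex, a minimum at the reactant end of the path, and from there we read a barrier of 30.1 kcal/mol at ωB97M-V/def2-TZVP//B3LYP-D3(BJ)/def2-SVP in the gas phase, in electronic energy, above the complex of the two partners. The same zero carries a barrier of 34.5 kcal/mol at ωB97M-V/def2-TZVP//B3LYP-D3(BJ)/def2-SVP in the gas phase, in free energy (harmonic, 1 atm), above the complex of the two partners. With the low modes handled the other way we write a barrier of 33.2 kcal/mol at ωB97M-V/def2-TZVP//B3LYP-D3(BJ)/def2-SVP in the gas phase, in free energy (low modes after Grimme, 1 atm), above the complex of the two partners.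

Where does the step lead? The path has a -23.7 kcal/mol reaction energy at ωB97M-V/def2-TZVP//B3LYP-D3(BJ)/def2-SVP in the gas phase, in electronic energy, between the minima at the two ends of the path. We also note a -20.4 kcal/mol reaction energy at B3LYP-D3(BJ)/def2-SVP in the gas phase, in electronic energy, between the minima at the two ends of the path. The two sides show a -27.6 kcal/mol reaction energy at ωB97M-V/def2-TZVP//B3LYP-D3(BJ)/def2-SVP in the gas phase, in electronic energy, between the separate, relaxed molecules of the two sides. The blind forecast of -17.0 kcal/mol for the reaction energy in electronic energy between the separate, relaxed molecules of the two sides at ωB97M-V/def2-TZVP//B3LYP-D3(BJ)/def2-SVP in the gas phase lies 10.6 kcal/mol over the calculated value.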